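On the nitrile imine `CC(C)(C)[C:1]#[N+:7][N-:8]C`, a tert-butyl group sits on C1 and a methyl group sits on N8. N7 stands between these two atoms and bears no group; it carries the formal positive charge, and N8 carries the formal negative charge. The alkyne `Cl[C:9]#[CH:3]` has a chlorine on C9 and a hydrogen on C3.

What does the whole reaction look like as drawn? It is `CC(C)(C)[C:1]#[N+:7][N-:8]C.Cl[C:9]#[CH:3]>>CC(C)(C)[c:1]1[n:7][n:8](C)[c:9](Cl)[cH:3]1`. As drawn, from left to right, this step is a 1,3-dipolar cycloaddition of a nitrile imine to an alkyne.

Which atoms of the two molecules become joined? The new bond C1-C3 forms between the carbon bearing the tert-butyl group and the carbon bearing the hydrogen. The new bond N8-C9 forms between the nitrogen bearing the methyl group and the carbon bearing the chlorine. Two bonds form, and no bond breaks.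

Is this the only way of joining the partners that can be drawn? Each molecule has two different reacting ends, so a second orientation can be drawn as well, with C9 on C1 and C3 on N8. The reaction here is the one that joins C9 to N8.

What becomes of the triple bonds? C1-N7 is a triple bond as drawn in the nitrile imine, and C3-C9 is a triple bond as drawn in the alkyne. Both are ring bonds in the product.

What is new in the product? The two new bonds close a five-membered ring with two adjacent nitrogens, and the formal charges are gone.

Gas phase, electronic energies, barriers from the separated molecules; the geometries come from B3LYP-D3(BJ)/def2-SVP. At B3LYP-D3(BJ)/def2-SVP this step's barrier is 3.1 kcal/mol, at B3LYP-D3(BJ)/def2-TZVP 5.6 kcal/mol: a move by +2.5 kcal/mol. Over 103 steps of the class, computed alike, that change has a median of +2.5 kcal/mol; its middle eight tenths run from +2.0 kcal/mol to +3.6 kcal/mol: this step lies inside that span. What to allow for on a next step of this class computed alike: 1.1 kcal/mol around the barrier at B3LYP-D3(BJ)/def2-SVP with the class's median added, as in eight of ten or more of these steps. On this step itself 3.1 kcal/mol with the median added gives 5.6 kcal/mol, 0.0 kcal/mol from the 5.6 kcal/mol at B3LYP-D3(BJ)/def2-TZVP: within that allowance.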